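Start with what you can read off the drawing: `C[C@@]1(CO)C[C@H:3]2[C:8](=O)[O:6][C@@H:4]1[CH:7]=[CH:1]2>>O=[C:8]=[O:6].C[C@@]1(CO)C[CH:3]=[CH:1][CH:7]=[CH:4]1`. C8 carries the carbonyl oxygen and is bonded to O6, so an ester group bridges C3 and C4. C3 stands next to the alkene carbon C1, and C4 stands next to the alkene carbon C7. C4 is also bonded to the quaternary carbon with its methyl and hydroxymethyl groups. What has to change? C3-C8 breaks and C4-O6 breaks, which sets carbon dioxide free. In the drawn ring, C3-C1 rises to a double bond, C7-C4 rises to a double bond, and C1-C7 drops to a single bond; in the departing carbon dioxide, O6-C8 rises to a double bond. The step drawn here, read from left to right, is a retro-Diels-Alder loss of carbon dioxide from the bicyclic adduct of a 2-pyrone and an alkene.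

What would you predict from these structures alone? The forecaster expected a single transition state with no intermediate. The forecaster reasoned that stretching C4-O6 would build negative charge on an oxygen that the carbonyl could delocalize. The forecaster judged C3-C8 to be the stronger bond, so C3-C8 should lag. The forecaster reasoned that two sigma bonds would have to stretch before the new pi system paid back. The forecaster expected a central transition state, because the reaction would be exothermic but double-bond character would already have to be well developed there.

Now follow the path. Unless something else is named, an energy here is an electronic energy at B3LYP-D3(BJ)/def2-SVP in the gas phase and a barrier is counted from the minimum at the reactant end of the path. Keep one more convention in mind: by bond order is meant the Wiberg bond order in the IAO basis, by charge the IAO charge. Start with C3-C8 and C4-O6: 2% into the stretch of the path in which the bonds change, the electronic energy at B3LYP-D3(BJ)/def2-SVP in the gas phase stands at 8.4 kcal/mol above the minimum at the reactant end of the path; C3-C8 is 1.53 Å long (bond order 0.92), C4-O6 is 1.63 Å long (0.81).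

Where does the transition state lie? 51% of the stretch of the path in which the bonds change lies before the transition state. The blind forecast that the transition state would be central holds: at the transition state the two breaking bonds stand, on average, at 54% of their change in bond order; under 40% counts as early and over 60% as late, so it is central; the per cent of the stretch measures something else, the place on the way.

How many stages does the path have? The blind forecast that the path would run in one stage holds: the path has a single stage.

Do C3-C8 and C4-O6 change together or one after the other? The forecast that C4-O6 would change before C3-C8 along the path holds: along the path C3-C8 lags behind C4-O6. Put figures on that sequence: C4-O6 is half changed at 38% of the stretch of the path in which the bonds change, and C3-C8 is half changed at 58% of that stretch.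

How high is the top? The calculation arrives at a 36.9 kcal/mol barrier at ωB97M-V/def2-TZVP//B3LYP-D3(BJ)/def2-SVP in the gas phase, in electronic energy, above the minimum at the reactant end of the path. The path itself carries a 30.3 kcal/mol barrier at B3LYP-D3(BJ)/def2-SVP in the gas phase, in electronic energy, above the minimum at the reactant end of the path. The blind forecast of 32.0 kcal/mol for the barrier in electronic energy above the minimum at the reactant end of the path at B3LYP-D3(BJ)/def2-SVP in the gas phase was 1.7 kcal/mol too high, which counts as a hit.

Now look once more at C3-C8 and C4-O6: 95% into the stretch of the path in which the bonds change, the electronic energy at B3LYP-D3(BJ)/def2-SVP in the gas phase stands at 11.5 kcal/mol above the minimum at the reactant end of the path; C3-C8 is 2.36 Å long (bond order 0.09), C4-O6 is 2.45 Å long (0.03). The point at 95% of that stretch is not the path's end: its energy stands 20.2 kcal/mol above the minimum at the product end of the path. The calculation gives a -8.7 kcal/mol reaction energy at B3LYP-D3(BJ)/def2-SVP in the gas phase, in electronic energy, between the minima at the two ends of the path.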